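The six-membered ring of `C[C:6]1=[C:2](c2ccc(F)cc2)[CH2:7][N:5]=[N:3][CH2:4]1` carries two substituents, a methyl group on C6 and a fluorophenyl group on C2, and these two carbons are the ends of the ring's carbon-carbon double bond. The other two ring carbons, C4 and C7, are plain methylene groups, and each is joined to one nitrogen of the azo unit: C4 to N3, C7 to N5. Both substituents therefore stand next to the carbons that hold nitrogen, and neither stands on such a carbon.

The step as drawn is `C[C:6]1=[C:2](c2ccc(F)cc2)[CH2:7][N:5]=[N:3][CH2:4]1>>C[C:6]([C:2](c1ccc(F)cc1)=[CH2:7])=[CH2:4].[N:5]#[N:3]`. Reading the two sides against each other, C7-N5 and C4-N3 break, C7-C2 and C6-C4 each rise to a double bond, C2-C6 drops to a single bond, and N3-N5 ends as the triple bond of free dinitrogen. C2 and C6 become the inner carbons of the diene, with their substituents still in place.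

As drawn, from left to right, this step is a retro-Diels-Alder loss of dinitrogen from a 3,6-dihydropyridazine to a diene.

The saddle point and the minima on both sides were optimised at B3LYP-D3(BJ)/def2-SVP, and each other level named below is a single point on those structures. How high is the barrier of this one step, and how far does the number differ from level to level? Energies are given in electronic energy at B3LYP-D3(BJ)/def2-SVP in the gas phase, unless something else is named, and a barrier is counted from the reactant at its lowest located minimum.

For the loss of dinitrogen from this ring, the calculation finds a barrier in electronic energy above the reactant at its lowest located minimum at B3LYP-D3(BJ)/def2-SVP in the gas phase that comes to 11.8 kcal/mol. The first of the single points brings a barrier in electronic energy above the reactant at its lowest located minimum at B3LYP/def2-SVP//B3LYP-D3(BJ)/def2-SVP in the gas phase that comes to 12.2 kcal/mol. The second brings a barrier in electronic energy above the reactant at its lowest located minimum at PBE0-D3(BJ)/def2-SVP//B3LYP-D3(BJ)/def2-SVP in the gas phase that comes to 16.1 kcal/mol.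

Now the balance between the ring on one side and the diene with dinitrogen on the other. For this pair of sides, the calculation arrives at a reaction energy in electronic energy between the separate, relaxed molecules of the two sides at B3LYP-D3(BJ)/def2-SVP in the gas phase that comes to -29.0 kcal/mol. Next stands a reaction energy in electronic energy between the separate, relaxed molecules of the two sides at B3LYP/def2-SVP//B3LYP-D3(BJ)/def2-SVP in the gas phase that comes to -32.7 kcal/mol. The third entry for the step is a reaction energy in electronic energy between the separate, relaxed molecules of the two sides at PBE0-D3(BJ)/def2-SVP//B3LYP-D3(BJ)/def2-SVP in the gas phase that comes to -20.7 kcal/mol.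

What separates the barriers, level by level, and in which direction? At B3LYP-D3(BJ)/def2-SVP, in electronic energy, the D3(BJ) dispersion term moves the barrier, counted from the reactant at its lowest located minimum, by 0.3 kcal/mol, which counts as about the same. Set against B3LYP-D3(BJ)/def2-SVP, PBE0-D3(BJ)/def2-SVP//B3LYP-D3(BJ)/def2-SVP raises the barrier, counted from the reactant at its lowest located minimum, by 4.3 kcal/mol, both in electronic energy in the gas phase. Outside that comparison, ωB97M-V/def2-TZVP, which benchmarks usually find more accurate, gives this step a reaction energy of -34.8 kcal/mol on the same geometries.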